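`C[C:6](C)=[N+:8](C1CC1)[BH3-:5]>>C[CH:6](C)[N:8](C1CC1)[BH2:5]`

`C[C:6](C)=[N+:8](C(F)(F)F)[BH3-:5]>>C[CH:6](C)[N:8](C(F)(F)F)[BH2:5]`

Read from left to right, both reactions drawn here are of one class: each is a hydride shift from boron to carbon in the Lewis adduct of a borane and an imine.

One group is changed between the two drawings: N8 carries a cyclopropyl ring in the cyclopropyl member and a trifluoromethyl group in the trifluoromethyl member. The rest of each molecule is the same. N8 is double-bonded to C6, which bears two methyl groups, and singly bonded to B5, which bears three hydrogens, one of them H5. As drawn, N8 has a formal plus charge and B5 a formal minus charge. In both reactions the H5-C6 bond forms, the B5-H5 bond breaks, and C6-N8 drops to a single bond. The changed group stands on N8, the atom next to both B5 and C6. Each product is a neutral molecule in which N8 holds three single bonds: one to B5, now a boron with two hydrogens, one to the isopropyl group built around C6, and one to the changed group.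

Electronic energy and the gas phase apply to every barrier here; the two barriers have the same kind of zero: the reactant at its lowest located minimum; two barriers that lie 1.0 kcal/mol or less apart count as too close to call; each structure is the one optimised at B3LYP-D3(BJ)/def2-SVP, whatever the level of its energy.

At M06-2X/def2-TZVP one finds a barrier of 24.2 kcal/mol for the cyclopropyl member and of 17.2 kcal/mol for the trifluoromethyl member; between the two lies a gap of 7.0 kcal/mol, the trifluoromethyl member being the lower.

At ωB97M-V/def2-TZVP the calculation gives 23.8 kcal/mol for the cyclopropyl member and 16.5 kcal/mol for the trifluoromethyl member: the two lie 7.3 kcal/mol apart, and the trifluoromethyl member has the lower barrier.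

Set against M06-2X/def2-TZVP, ωB97M-V/def2-TZVP moves the cyclopropyl member's barrier by -0.4 kcal/mol and the trifluoromethyl member's by -0.7 kcal/mol; the gap, the trifluoromethyl member's barrier less the cyclopropyl member's, goes from -7.0 kcal/mol to -7.3 kcal/mol: a move of 0.3 kcal/mol.

Over 130 counted pairs, made of 95 reactions of this class, 0.4 kcal/mol is the median size of a barrier's move and 0.4 kcal/mol that of a gap's; eight of ten gaps move by 0.7 kcal/mol or less; among the 78 pairs with a called gap at M06-2X/def2-TZVP the order is the same at ωB97M-V/def2-TZVP for 74, the other way round for none and too close to call for 4; the count takes in this pair too.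

When a further pair of the class is taken up, the gap at M06-2X/def2-TZVP stands for the gap at ωB97M-V/def2-TZVP, give or take 0.7 kcal/mol in eight cases of ten; a single barrier moves no further here than a gap: 0.4 kcal/mol in the median against 0.4 kcal/mol; these numbers leave aside how near either level comes to the truth.

Worked on this pair: a move of 0.3 kcal/mol, within the allowance of 0.7 kcal/mol; the order of the two holds, with the trifluoromethyl member the lower at M06-2X/def2-TZVP as at ωB97M-V/def2-TZVP.

How often such an estimate holds was counted on some computed cases of the class; for further cases it may hold less often.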